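The question is how far apart two calculations place the barrier of this step, and what is to be allowed for on a next step of its class. As drawn in `O=C(O)[NH:6][CH2:9][NH:8][CH:3]=O>>[NH:8]=[CH2:9].O=C(O)[NH:6][CH:3]=O`, a carboxyl group and one hydrogen sit on N6, one hydrogen sits on N8, C9 is a methylene carbon between N6 and N8, and C3 is the carbon of a formyl group attached to N8. A class here gathers steps in which the same bonds change; in this step a carbon-nitrogen bond forms, two carbon-nitrogen bonds break and a carbon-nitrogen single bond becomes a double bond; its fellow members are steps that start from one molecule, from a public data set, recomputed here. Membership goes by the changing bonds and by which of them share an atom, not by what else the molecule bears; the largest member has 10 non-hydrogen atoms. The reactant is a single open chain with no ring and no formal charge, and each of its two nitrogens stands between C9 and a carbonyl carbon. Four neighbouring atoms of that chain react, in the order N6, C9, N8, C3. C9-N6 breaks, which parts the methylene carbon from the nitrogen bearing the carboxyl group. N8-C3 breaks, which detaches the formyl carbon from the other nitrogen. N6-C3 forms, a bond between the two ends of the reacting stretch. C9-N8 rises to a double bond. At the saddle point the reacting atoms form a ring of four atoms. One molecule becomes two: the new double bond makes the imine, where C9 bears two hydrogens and N8 one, and the new N6-C3 bond gives the second product, where N6 bears the carboxyl group, the formyl group and one hydrogen. Barriers from the minimum at the reactant end of the path, in electronic energy, in the gas phase, on geometries optimised at B3LYP-D3(BJ)/def2-SVP. From M06-2X/def2-TZVP to ωB97M-V/def2-TZVP this step's barrier goes from 73.5 kcal/mol to 72.8 kcal/mol: by -0.7 kcal/mol. Of its class 162 steps are computed alike: for them that move has a median of -1.2 kcal/mol, and eight of ten lie between -1.9 kcal/mol and -0.5 kcal/mol: this step lies inside that span. The barrier at ωB97M-V/def2-TZVP of a next step computed alike is estimated by its barrier at M06-2X/def2-TZVP with the class's median added, give or take 0.7 kcal/mol: of the steps counted, eight of ten or more bear that out. With nothing added this step's barriers at M06-2X/def2-TZVP and at ωB97M-V/def2-TZVP lie 0.7 kcal/mol apart; the class's median added gives a sum of 72.3 kcal/mol, 0.5 kcal/mol away: within the allowance. This step belongs to the 162 steps counted.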